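`FC(F)(F)c1cs[c:3]([N:7]=[N+:1]=[N-:2])[n:4]1`

Swap one group on the ring carbon beside N4: how far does that reach into the step in which an azide closes onto that nitrogen? Here is the reaction of the trifluoromethyl member, `FC(F)(F)c1cs[c:3]([N:7]=[N+:1]=[N-:2])[n:4]1>>FC(F)(F)c1cs[c:3]2[n:7][n:1][n:2][n:4]12`. The methoxycarbonyl member starts from `COC(=O)c1cs[c:3]([N:7]=[N+:1]=[N-:2])[n:4]1`, and everything else stays as it is. In both you have a thiazole ring with the azide chain on C3, the carbon between sulfur and N4. What must happen? The end nitrogen of the chain, N2, must bond to the ring nitrogen N4, and that closes a second ring onto the thiazole.

Where does the change sit? The trifluoromethyl group or the methoxycarbonyl group stands on the ring carbon bonded to N4. You are looking at a change next to a reacting atom, on a carbon that takes no new bond itself.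

That leaves you three open questions. What happens to the barrier? How far has the new bond come at each transition state? Where does each step end?

Begin with the barrier. Barriers are counted from the reactant at its lowest located minimum; unless something else is named they are given in electronic energy, in the gas phase, at ωB97M-V/def2-TZVP//B3LYP-D3(BJ)/def2-SVP. Across the swap, from the trifluoromethyl member to the methoxycarbonyl member the barrier in electronic energy above the reactant at its lowest located minimum at ωB97M-V/def2-TZVP//B3LYP-D3(BJ)/def2-SVP in the gas phase goes down by 1.4 kcal/mol, from 24.0 kcal/mol to 22.6 kcal/mol.

Now look at each transition state. One bond forms in this step, N4-N2. The swapped group stands beside its ring end. How far has that bond come in each member? Bond orders are Wiberg bond orders in the IAO basis, at B3LYP-D3(BJ)/def2-SVP. The share of its change in bond order that N4-N2 has made at the transition state of the trifluoromethyl member, 43%, and that at the transition state of the methoxycarbonyl member, 40%, are about the same.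

And where does each transition state stand between the two ends of the step? The transition state of the trifluoromethyl member is central, and the transition state of the methoxycarbonyl member is early.

Now follow each member on to its closed ring, `FC(F)(F)c1csc2nnnn12` and `COC(=O)c1csc2nnnn12`. What does the step come to in energy? The reaction energy in electronic energy between the separate, relaxed molecules of the two sides at ωB97M-V/def2-TZVP//B3LYP-D3(BJ)/def2-SVP in the gas phase for the methoxycarbonyl member, 1.7 kcal/mol, is lower than that for the trifluoromethyl member, 4.3 kcal/mol.

One more look, at the level the geometries come from, and you can set it beside the barrier you met at the start. There, the barrier in electronic energy above the reactant at its lowest located minimum at B3LYP-D3(BJ)/def2-SVP in the gas phase for the methoxycarbonyl member, 24.8 kcal/mol, is lower than that for the trifluoromethyl member, 26.4 kcal/mol.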